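In `COC(OC)[C:6]1=[CH:2][C:5](C)(C)[S:3][CH:4]=[CH:9]1>>COC(OC)/[C:6]([CH:2]=[C:5](C)C)=[CH:9]/[CH:4]=[S:3]`, S3-C5 has to break, and no bond has to form between two atoms that lack one.

The step drawn here, read from left to right, is a six-electron ring opening of a 2H-thiopyran, in which the bond from sulfur to the saturated ring carbon breaks, to an open-chain thiocarbonyl compound with a cis middle double bond.

What is the molecule on the reactant side? It is a six-membered ring of one sulfur and five carbons. Its atoms run S3, C4, C9, C6, C2, C5 and back to S3. Sulfur has two carbon neighbours here, C4 and C5.

What is the molecule on the product side? It is an open chain with the atoms in the sequence S3, C4, C9, C6, C2, C5. S3 stands at one end as the sulfur of the thiocarbonyl group, with C4 as its one neighbour, and C5 stands at the other end.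

Which of the other ring bonds change their drawn order? S3-C4 rises to a double bond. C5-C2 rises to a double bond. C6-C9 rises to a double bond. C2-C6 drops to a single bond. C9-C4 drops to a single bond.

What sits at these atoms? C5 bears two methyl groups. C6 bears a dimethoxymethyl group, a carbon with two methoxy groups and one hydrogen. C2, C4 and C9 each bear one hydrogen.

The geometries come from B3LYP-D3(BJ)/def2-SVP and stay the same at both levels; by reaction energy is meant the difference between the reactant and the product, each at its lowest located minimum; the comparison is of electronic energies in the gas phase.

At M06-2X/def2-TZVP this step's reaction energy is 17.8 kcal/mol; at ωB97M-V/def2-TZVP it is 18.9 kcal/mol: the reaction energy shifts by +1.1 kcal/mol.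

Over 290 counted steps of this class, the median shift is +1.4 kcal/mol, with eight of ten between +0.8 kcal/mol and +1.7 kcal/mol; this step is among those counted and lies inside that span.

For a further step of this class, the reaction energy at ωB97M-V/def2-TZVP is estimated as the one at M06-2X/def2-TZVP plus 1.4 kcal/mol; 0.6 kcal/mol is the margin, as far as that span reaches from the median; the margin is on the shift between the two levels alone, not on how accurate either level is.

Applied to this step, the rule turns 17.8 kcal/mol into 19.2 kcal/mol (plus 1.4 kcal/mol), where ωB97M-V/def2-TZVP gives 18.9 kcal/mol, 0.3 kcal/mol away, inside the margin.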